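`C[C:3]1(C)[C:8](c2cccc(F)c2)=[CH:6][CH2:1][S:7]1(=O)=O`

The bonds at stake are C3-S7 and C1-S7, and both break in the reaction `C[C:3]1(C)[C:8](c2cccc(F)c2)=[CH:6][CH2:1][S:7]1(=O)=O>>C[C:3](C)=[C:8](c1cccc(F)c1)[CH:6]=[CH2:1].O=[S:7]=O`. As drawn, from left to right, this step is a cheletropic loss of sulfur dioxide from a 3-sulfolene to a diene.

The ring as drawn has five members, one of them sulfur. S7 carries two oxygens, C3 two methyl groups and C8 the fluorophenyl group. C8-C6 drops to a single bond. C3-C8 and C6-C1 each rise to a double bond. The carbon skeleton leaves as the diene `C=CC(=C(C)C)c1cccc(F)c1`, and S7 leaves as sulfur dioxide, `O=S=O`.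

How high is the saddle point on this way out of the ring? And does that height stay one figure when the kind of energy, the level of theory or the surroundings are exchanged? Energies are given in electronic energy at ωB97M-V/def2-TZVP//B3LYP-D3(BJ)/def2-SVP in the gas phase and a barrier is counted from the reactant at its lowest located minimum, unless something else is named. For this step the calculation gives a 35.4 kcal/mol barrier in electronic energy above the reactant at its lowest located minimum at ωB97M-V/def2-TZVP//B3LYP-D3(BJ)/def2-SVP in the gas phase.

What becomes of that figure when the kind of energy is exchanged? Zero-point energy is the vibrational energy that a molecule retains even in the lowest state of each of its vibrations. With that term included, the step faces a 33.2 kcal/mol barrier in electronic energy with zero-point energy above the reactant at its lowest located minimum at ωB97M-V/def2-TZVP//B3LYP-D3(BJ)/def2-SVP in the gas phase. Enthalpy brings a 33.6 kcal/mol barrier in enthalpy above the reactant at its lowest located minimum at ωB97M-V/def2-TZVP//B3LYP-D3(BJ)/def2-SVP in the gas phase. Free energy comes next, with a 32.3 kcal/mol barrier in free energy (harmonic, 1 atm) above the reactant at its lowest located minimum at ωB97M-V/def2-TZVP//B3LYP-D3(BJ)/def2-SVP in the gas phase. The separate treatment of the low modes yields a 32.5 kcal/mol barrier in free energy (low modes after Grimme, 1 atm) above the reactant at its lowest located minimum at ωB97M-V/def2-TZVP//B3LYP-D3(BJ)/def2-SVP in the gas phase. Then the standard state is exchanged. The harmonic treatment now yields a 32.3 kcal/mol barrier in free energy (harmonic, 1 M) above the reactant at its lowest located minimum at ωB97M-V/def2-TZVP//B3LYP-D3(BJ)/def2-SVP in the gas phase. The low-mode treatment yields a 32.5 kcal/mol barrier in free energy (low modes after Grimme, 1 M) above the reactant at its lowest located minimum at ωB97M-V/def2-TZVP//B3LYP-D3(BJ)/def2-SVP in the gas phase.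

What does the level of theory do while the geometries stay as they are? On the geometries optimised at B3LYP-D3(BJ)/def2-SVP, the saddle point's and those of the minima on both sides, the barrier in electronic energy above the reactant at its lowest located minimum in the gas phase comes to 21.9 kcal/mol at B3LYP-D3(BJ)/def2-SVP, 29.8 kcal/mol at M06-2X/6-311+G(d,p), 35.5 kcal/mol at ωB97X-D/def2-TZVP and 35.4 kcal/mol at ωB97M-V/def2-TZVP. Two comparisons lead back to the level of the geometries. On the first, going from B3LYP-D3(BJ)/def2-SVP to M06-2X/6-311+G(d,p)//B3LYP-D3(BJ)/def2-SVP, in electronic energy in the gas phase, raises the barrier, counted from the reactant at its lowest located minimum, by 7.9 kcal/mol. On the second, going from B3LYP-D3(BJ)/def2-SVP to ωB97X-D/def2-TZVP//B3LYP-D3(BJ)/def2-SVP, in electronic energy in the gas phase, raises the barrier, counted from the reactant at its lowest located minimum, by 13.6 kcal/mol.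

What does a surrounding continuum do to the barrier? The calculation has three such settings. In the first, the barrier, counted from the reactant at its lowest located minimum, rises by 1.7 kcal/mol on the way from the gas phase into a conductor-like polarizable continuum model of acetonitrile, at B3LYP-D3(BJ)/def2-SVP, in electronic energy. In the second, the barrier, counted from the reactant at its lowest located minimum, rises by 1.9 kcal/mol on the way from the gas phase into the SMD (solvation model based on density) continuum model of acetonitrile, at B3LYP-D3(BJ)/def2-SVP, in electronic energy. In the third, the barrier, counted from the reactant at its lowest located minimum, moves by 0.9 kcal/mol on the way from the gas phase into the SMD (solvation model based on density) continuum model of toluene, at B3LYP-D3(BJ)/def2-SVP, in electronic energy: the two values count as about the same.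

Where does the step lead, once the ring has come apart? The step has a reaction energy of 2.9 kcal/mol in electronic energy between the minima at the two ends of the path at B3LYP-D3(BJ)/def2-SVP in the gas phase. It also has a reaction energy of 14.7 kcal/mol in electronic energy between the minima at the two ends of the path at ωB97M-V/def2-TZVP//B3LYP-D3(BJ)/def2-SVP in the gas phase.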